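`COC(=O)O[CH2:3][C:2](=O)[CH:9]=[N+:5]=[N-:6]`

Which bonds have to be made and broken, and between which of the labelled atoms, C2, C3, C9, N5 and N6? Here is the reaction: `COC(=O)O[CH2:3][C:2](=O)[CH:9]=[N+:5]=[N-:6]>>COC(=O)O[CH2:3][CH:9]=[C:2]=O.[N:5]#[N:6]`. The step drawn here, read from left to right, is a Wolff rearrangement.

Take the left side. You have one molecule, an open chain. One end of it is a methyl carbonate group, and an oxygen of that group is bonded to C3, a methylene carbon with two hydrogens. C3 is bonded to C2, a carbonyl carbon, and C2 is bonded to C9. What does C9 carry? One hydrogen and the diazo unit: C9 is double-bonded to N5, N5 bears the formal positive charge, and N6, the terminal atom, bears the formal negative charge. C2 has three neighbours: C3, C9 and its carbonyl oxygen.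

Now, what has to break? Two bonds. C9-N5 breaks, and N5 and N6 form a molecule of their own, dinitrogen, the second product. N5-N6 is drawn as a double bond on the left and as a triple bond on the right, with both formal charges gone. C3-C2 breaks as well. And what forms? One new bond, C3-C9. C2-C9 rises to a double bond. No bond of the methyl carbonate group changes, and C3 keeps its oxygen and its two hydrogens.

What is new in the organic product? It is a ketene: C9 now bears C3, its hydrogen and a double bond to C2, and C2 bears two double bonds, one to C9 and one to its oxygen.

In this class one molecule passes through the saddle point; level, geometries and harmonic frequencies: B3LYP-D3(BJ)/def2-SVP; an ideal gas, 298.15 K, 1 atm; barriers count from the reactant at its lowest located minimum. From electronic to Gibbs free energy a barrier adds three changes: zero-point energy, thermal enthalpy, and entropy times minus the temperature. A correction of -3.7 kcal/mol leads from 45.8 kcal/mol in electronic energy to 42.1 kcal/mol in free energy. By itself the entropy term is -0.9 kcal/mol: on one molecule's way to the saddle point, translation and nearly all rotation stay as they were. 104 reactions of the class are counted: their median correction is -4.9 kcal/mol, and four of five run from -5.6 kcal/mol to -3.6 kcal/mol; here it lies inside that range. Taking 4.9 kcal/mol off the electronic barrier of each of these reactions gave the one in free energy to within 1.3 kcal/mol in at least four cases in five: the margin to keep. Here: 45.8 kcal/mol less 4.9 kcal/mol leaves 40.9 kcal/mol, against 42.1 kcal/mol computed: 1.2 kcal/mol apart, inside the margin. On the same geometries the more reliable ωB97M-V/def2-TZVP gives this step an electronic barrier of 37.2 kcal/mol.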